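Which bonds change in `O=[CH:3][CH2:5]O.C[C:9](O)=[O:7]>>C[C:9](O)([O:7][CH:3]=O)[CH2:5]O`, and how high is the barrier of this step?

Take the labels in turn: C5-C9 forms, C3-O7 forms and C5-C3 breaks, while C9-O7 drops to a single bond. What changes in this step is this: a carbon-carbon bond forms, a carbon-oxygen bond forms, a carbon-carbon bond breaks and a carbon-oxygen double bond becomes a single bond; the class of this step holds steps that start from two molecules, taken from a public data set and computed anew, that share one pattern of such changes with it. For the class it counts which bonds change and which of them share an atom, nothing else in the molecules; no member has more than 10 non-hydrogen atoms. Now look at the two molecules one at a time. The molecule `O=[CH:3][CH2:5]O` is glycolaldehyde, a chain of two carbons. Its aldehyde carbon C3 carries one hydrogen and a doubly bonded oxygen, and C3 is joined to C5. C5 is a methylene carbon that carries a hydroxyl group. The other molecule, `C[C:9](O)=[O:7]`, is acetic acid. Its carboxyl carbon C9 carries a methyl group, a hydroxyl group and the doubly bonded oxygen O7. At the saddle point the reacting atoms C3, C5, C9 and O7 form a ring of four atoms, in which C5 and O7 each stand between C3 and C9. The product `C[C:9](O)([O:7][CH:3]=O)[CH2:5]O` is a single molecule. C9 now bears four singly bonded neighbours: the methyl carbon, the hydroxyl oxygen, O7 and C5, whose hydroxyl group and two hydrogens make up a hydroxymethyl group. C3 has lost its carbon neighbour and now bears O7, and with its hydrogen and doubly bonded oxygen it forms a formate ester group. Measured from the separated molecules, the two barriers share one level, B3LYP-D3(BJ)/def2-SVP, which also gave geometries and harmonic frequencies; each gas counts as ideal, 1 atm, 298.15 K; in this class two molecules meet at the saddle point. To the electronic barrier are added the changes in zero-point energy and thermal enthalpy and the entropy term, which is minus the temperature times the change in entropy. The electronic barrier of this step, 61.4 kcal/mol, becomes 75.6 kcal/mol in free energy: the correction amounts to +14.2 kcal/mol. Two molecules become one unit at the saddle point, so free motion turns into vibration: the entropy term alone comes to +14.2 kcal/mol. Counted over 72 of the class's steps, the correction has a median of +13.2 kcal/mol; the middle four fifths reach from +11.1 kcal/mol to +15.2 kcal/mol; the step told here lies inside that range. An estimate for a further step of the class: its electronic barrier and 13.2 kcal/mol on top, give or take 2.1 kcal/mol; at least four counted steps in five bear that out. The rule's answer for this step is 74.6 kcal/mol, the calculated barrier 75.6 kcal/mol; they part by 1.0 kcal/mol: inside the margin.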